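`CCO[C@@:7]1(C)[CH:6]=[CH:3][S:4]1`

What does this sulfur ring carry at its reacting atoms, and which bonds change when it opens?

Start with the groups: C7 carries an ethoxy group and a methyl group, C3 and C6 carry one hydrogen each, and S4 carries no further group. The step is drawn as `CCO[C@@:7]1(C)[CH:6]=[CH:3][S:4]1>>CCO/[C:7](C)=[CH:6]/[CH:3]=[S:4]`. The step drawn here, read from left to right, is a four-electron ring opening of a 2H-thiete.

On the left stands a four-membered ring of S4, C3, C6 and C7, with a double bond between C3 and C6 and with C7 drawn as a stereocentre. On the right stands an open chain, a thioaldehyde at C3 and an enol ether at C7. S4-C7 breaks and is gone from the product. S4-C3 rises to a double bond, C6-C7 rises to a double bond, and C3-C6 drops to a single bond.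

Each reaction energy is taken between the reactant and the product, each at its lowest located minimum; the geometries come from B3LYP-D3(BJ)/def2-SVP and stay the same at both levels; electronic energies in the gas phase are used throughout. For this step the calculation gives a reaction energy of -12.3 kcal/mol at M06-2X/def2-TZVP and of -10.4 kcal/mol at ωB97M-V/def2-TZVP: a shift of +1.9 kcal/mol. For this class (106 counted steps), the shift has its median at +1.4 kcal/mol; +0.6 kcal/mol to +2.1 kcal/mol holds eight of ten; this step, one of those counted, lies inside that span. With a further step of this class in hand, add 1.4 kcal/mol to its reaction energy at M06-2X/def2-TZVP to estimate the one at ωB97M-V/def2-TZVP, usually to within 0.8 kcal/mol, that span's farthest reach from its median; the margin is on the shift between the two levels alone, not on how accurate either level is; the margin, 0.8 kcal/mol, is more than half of the median's 1.4 kcal/mol: the rule tells which way the reaction energy shifts rather than by how much. Applied to this step, the rule turns -12.3 kcal/mol into -10.9 kcal/mol (plus 1.4 kcal/mol); at ωB97M-V/def2-TZVP the calculation gives -10.4 kcal/mol, 0.5 kcal/mol away, inside the margin; without the median shift the two values lie 1.9 kcal/mol apart.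

How often such an estimate holds was counted on some computed cases of the class; for further cases it may hold less often.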